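We begin at the reactant end of the path, before any bond has started to change, with the reaction written out in full: `CC[C@@:1]1(c2ncco2)[CH2:5][C:9](=O)[O:4]1>>CC[C:1](c1ncco1)=[CH2:5].O=[C:9]=[O:4]`. As drawn, from left to right, this step is a loss of carbon dioxide from a beta-lactone ([2+2] cycloreversion to an alkene).

The reactant, `CC[C@@:1]1(c2ncco2)[CH2:5][C:9](=O)[O:4]1`, is a single molecule built around a four-membered ring of C1, C5, C9 and O4. Going round that ring, C1 is bonded to C5 and to O4. C5 is a methylene carbon with two hydrogen atoms, bonded to C1 and to C9. C9 is the carbonyl carbon of the lactone: it is bonded to C5 and to O4, and it carries an exocyclic oxygen through a double bond. O4 is the ring oxygen, with C9 and C1 as its two neighbours. The substituents of the ring stand at one corner. C1 bears no hydrogen; outside the ring it carries an ethyl group and a five-membered oxazole ring, attached through the carbon that stands between the nitrogen and the oxygen of that ring. C1 is also the one stereocentre of the reactant, drawn with a defined configuration. The drawn reactant carries no formal charge, and neither product does.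

In this step C5-C9 breaks. C1-O4 breaks. These two bonds share no atom, so the ring opens at two of its edges and comes apart into two fragments. Each of the four ring atoms belongs to one breaking bond and to one bond that remains. Of those remaining bonds, C5-C1 rises to a double bond. O4-C9 rises to a double bond.

One fragment is the alkene `[CH2:5]=[C:1](CC)c1ncco1`, in which a double bond joins C1 to C5. C5 is now a terminal methylene end, with its two hydrogen atoms, and C1 is an alkene carbon that carries the ethyl group and the oxazole ring. The other fragment is `O=[C:9]=[O:4]`, made up of C9, O4 and the exocyclic oxygen of the reactant. Every atom of the reactant is found in one of these two products.

At B3LYP-D3(BJ)/def2-SVP in the gas phase: electronic energies, counted from the minimum at the reactant end of the path; a bond's progress is the share made of its change in Wiberg bond order between the path's two ends. This step's barrier is 29.1 kcal/mol and its reaction energy -16.9 kcal/mol. At the saddle point C5-C9 measures 1.71 Å (bond order 0.65) and C1-O4 measures 2.26 Å (bond order 0.14). At the saddle point the two breaking bonds have come 58% of their way on the mean; its class, 142 steps computed alike, has a median of 59%, with eight of ten from 57% to 60%: this step lies at the lower edge of that span, within a point of its end. These steps split at their median reaction energy, -14.7 kcal/mol: the more downhill half has its saddle points at a median of 59%, the other half at 59%: within a point of each other: in this class the two halves do not part; this step is of the more downhill half. Beside two other classes computed alike, from the most downhill on, each with its median reaction energy and the median of how far the bonds have come at its saddle points: a 1,3-dipolar cycloaddition of an azide to an alkyne, 145 steps: -66.6 kcal/mol, 22%; this step's class, 142 steps: -14.7 kcal/mol, 59%; a Diels-Alder reaction of an azine with an alkene, 210 steps: -7.0 kcal/mol, 42%. In 0 of every 100 steps of this step's class the bond that stands in C5-C9's place is further along at the saddle point than the one in C1-O4's, in 98 the other way round; in 2 the two are level or no call can be made; in this step C1-O4 is the further along. On a next step of this step's class allow for 2 points to either side of the class's median: eight of ten or more of its steps lie within that. On the same geometries the more reliable ωB97M-V/def2-TZVP gives this step a barrier of 37.6 kcal/mol. At ωB97M-V/def2-TZVP the median reaction energy for the Diels-Alder reaction of an azine with an alkene would be about -13 kcal/mol in place of -7.0 kcal/mol.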